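In `C[C:8]([CH3:9])=[CH:4][CH-:10][N+:6]#[C:7]c1cccc(F)c1>>C[C:8](=[CH2:9])/[CH:4]=[CH:10]\[N:6]=[CH:7]\c1cccc(F)c1`, the bond H9-C7 has to be made and the bond H9-C9 broken. As drawn, from left to right, this step is a [1,6] shift of hydrogen from a methyl group, cis to the dipole on the far carbon of the vinyl group, to the nitrile carbon of a C-vinyl nitrile ylide, giving a 2-azatriene. The reactant `C[C:8]([CH3:9])=[CH:4][CH-:10][N+:6]#[C:7]c1cccc(F)c1` carries two formal charges, a negative one on C10 and a positive one on N6. N6 is triply bonded to C7, and C7 bears an aryl ring with fluorine at the meta position and no hydrogen. C10 holds one hydrogen and is singly bonded to C4. C4 is doubly bonded to C8, which carries two methyl groups; C9 is the carbon of one of them, and H9 is one of its three hydrogens. The product `[CH2:9]=[C:8](C)/[CH:4]=[CH:10]\[N:6]=[CH:7]\c1cccc(F)c1` is an uncharged open chain with three double bonds, along the atoms C9, C8, C4, C10, N6 and C7. H9 passes from C9 to C7, and C9 becomes a methylene end with two hydrogens, while C7 bears the former H9, the aryl ring and N6. C9-C8 rises to a double bond, C4-C10 rises to a double bond, and C8-C4 drops to a single bond. Between N6 and C7 the drawing has a double bond in place of the triple bond. Across the double bond between C4 and C10 the drawing places C8 and N6 cis; across the one between N6 and C7 it places C10 and the aryl ring trans. The energies are electronic, in the gas phase; a reaction energy is the difference between the reactant and the product, each at its lowest located minimum; one set of geometries, optimised at B3LYP-D3(BJ)/def2-SVP, serves both levels. This step's reaction energy reads -25.1 kcal/mol at B3LYP-D3(BJ)/def2-SVP and -27.8 kcal/mol at ωB97M-V/def2-TZVP: the reaction energy shifts by -2.7 kcal/mol. In this class, with 166 steps counted, the shift has a median of -4.0 kcal/mol, eight of ten from -5.5 kcal/mol to -2.6 kcal/mol; this step is among those counted and lies inside that span. With a further step of this class in hand, the class's rule gives that step's reaction energy at ωB97M-V/def2-TZVP as the one at B3LYP-D3(BJ)/def2-SVP less 4.0 kcal/mol; 1.5 kcal/mol is the margin (how far that span reaches from its median); it is the shift's spread that the margin measures: how near either level comes to the true value is another matter. On this step: -25.1 kcal/mol less 4.0 kcal/mol gives -29.1 kcal/mol, against -27.8 kcal/mol at ωB97M-V/def2-TZVP; the difference, 1.3 kcal/mol, is inside the margin; if the 4.0 kcal/mol is left out, the gap comes to 2.7 kcal/mol.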